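The forecaster could see the structures, the bonds that change, the level and the medium, and it could see no number of the calculation. The reaction as drawn is `CC/[N+:6]([O-:2])=[CH:7]/c1ccccc1.OC[C:8]#[CH:5]>>CC[N:6]1[O:2][CH:5]=[C:8](CO)[C@@H:7]1c1ccccc1`.

The step drawn here, read from left to right, is a 1,3-dipolar cycloaddition of a nitrone to an alkyne. Partner A is `CC/[N+:6]([O-:2])=[CH:7]/c1ccccc1`, which bears O2, N6 and C7, and partner B is `[CH:5]#[C:8]CO`, which bears C5 and C8. N6 carries the ethyl group and the positive formal charge, O2 carries the negative formal charge, and C7 carries the phenyl group. N6 is bonded to O2 and doubly to C7. C5 is the terminal carbon of the triple bond, and C8 is the internal carbon that carries the hydroxymethyl group. Two bonds form: C7-C8 and O2-C5. They close a five-membered ring of N6, O2, C5, C8 and C7. C7-N6 drops to a single bond, and C8-C5, a triple bond on the left, is drawn double in the ring.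

The forecaster reasoned that the phenyl group on C7 would stabilize the dipole and raise the barrier somewhat. It reasoned that the hydroxymethyl group would activate the alkyne only weakly. The forecaster thought that joining C7 to the internal carbon C8 would cost some energy as well. The forecaster inferred from these points a value for the barrier above the complex of the two partners. The forecaster reasoned that C7 would hold the largest frontier coefficient of the nitrone and that C5 would be somewhat more electrophilic. It expected a moderately asynchronous transition state, with C7-C8 more advanced than O2-C5. The forecaster judged that both bonds would still be much longer than the final single bonds. The forecaster concluded from these lengths and from a modest release of energy on closing the ring that the transition state would be central.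

Now the calculation. Here the level is ωB97M-V/def2-TZVP//B3LYP-D3(BJ)/def2-SVP in the gas phase, energies are told in electronic energy and a barrier is measured from the complex of the two partners, save where something else is named. Partner A enters with the HOMO of partner A at -5.7 eV at B3LYP-D3(BJ)/def2-SVP and the LUMO of partner A at -1.5 eV at B3LYP-D3(BJ)/def2-SVP. Partner B enters with the HOMO of partner B at -7.5 eV at B3LYP-D3(BJ)/def2-SVP and the LUMO of partner B at 0.4 eV at B3LYP-D3(BJ)/def2-SVP. The gap from the HOMO of partner A to the LUMO of partner B at B3LYP-D3(BJ)/def2-SVP, 6.1 eV, and the gap from the HOMO of partner B to the LUMO of partner A at B3LYP-D3(BJ)/def2-SVP, 6.0 eV, are about the same.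

Bringing the two molecules into the shape of the saddle point has a price. The electronic distortion energy of partner B at B3LYP-D3(BJ)/def2-SVP in the gas phase, 11.2 kcal/mol, is smaller than that of partner A, 15.7 kcal/mol. The distorted partners meet with an electronic interaction energy of -15.2 kcal/mol between the two distorted partners at the transition state at B3LYP-D3(BJ)/def2-SVP in the gas phase. The 15.7 kcal/mol of electronic energy to distort partner A, the 11.2 kcal/mol of electronic energy to distort partner B and the electronic interaction energy of -15.2 kcal/mol between them add up to the barrier of 11.7 kcal/mol in electronic energy above the separated molecules at B3LYP-D3(BJ)/def2-SVP in the gas phase. For the step as a whole, the calculation gives a 21.6 kcal/mol barrier at ωB97M-V/def2-TZVP//B3LYP-D3(BJ)/def2-SVP in the gas phase, in electronic energy, above the complex of the two partners. The blind forecast of 21.0 kcal/mol for the barrier in electronic energy above the complex of the two partners at ωB97M-V/def2-TZVP//B3LYP-D3(BJ)/def2-SVP in the gas phase came out 0.6 kcal/mol too low, which counts as a hit.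

The path has a single stage. The calculation assigns the step a reaction energy of -39.5 kcal/mol at ωB97M-V/def2-TZVP//B3LYP-D3(BJ)/def2-SVP in the gas phase, in electronic energy, between the minima at the two ends of the path.

The next question is the geometry of the saddle point. The optimised structure has C7-C8 measuring 2.21 Å at the transition state. The forecast of 2.22 Å for C7-C8 came out 0.01 Å too long, which counts as a hit. The second new bond appears as O2-C5 measuring 2.00 Å. The forecast of 2.35 Å for O2-C5 came out 0.35 Å too long. The ring of the product has C7-C8 measuring 1.52 Å at the product end of the path and O2-C5 measuring 1.35 Å.

What remains is how far the electrons have moved. The charges are IAO charges and the bond orders are of Wiberg's kind, in the IAO basis, at B3LYP-D3(BJ)/def2-SVP. The saddle point carries C7-C8 with a bond order of 0.33 at the transition state and O2-C5 with a bond order of 0.38. Among the bonds already present stand C7-N6 with a bond order of 1.33, C8-C5 with a bond order of 2.42 and N6-O2 with a bond order of 1.20. The oxygen of partner A has a charge of -0.51 e on O2 at the reactant end of the path and then a charge of -0.41 e on O2 at the transition state. The internal alkyne carbon has a charge of -0.06 e on C8 at the reactant end of the path and then a charge of -0.11 e on C8 at the transition state. Between the molecules, partner A has given up 0.04 e of charge at the transition state, and partner B has taken up 0.04 e of charge at the transition state. C7-C8 has made 33% of its change in bond order at the transition state, and O2-C5 has made 35% of its change in bond order. The two forming bonds have made 34% of their change in bond order on average. At the transition state, O2-C5 and C7-C8 are about equally far along, and along the path O2-C5 and C7-C8 change together. The blind forecast that the transition state would be central does not hold: the transition state is early.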